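`CC[C:8](C)=[C:1]=O.CC[C:7](C)=[C:6]=O`

Look at the two molecules on the left, and you will see that they are the same compound. What sits on the reacting atoms? In the one, C8 bears an ethyl group and a methyl group and is double-bonded to C1; C1 has no further carbon neighbour and carries a double bond to oxygen. In the other, C7 bears an ethyl group and a methyl group in the same way and is double-bonded to C6, which carries its own double bond to oxygen. Written out with its labels, the step is `CC[C:8](C)=[C:1]=O.CC[C:7](C)=[C:6]=O>>CC[C@@:8]1(C)[C:1](=O)[C@@:7](C)(CC)[C:6]1=O`. The step drawn here, read from left to right, is a [2+2] cycloaddition of two ketenes to a cyclobutane-1,3-dione.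

Which bonds change, then? Two new carbon-carbon bonds form. C8-C6 joins the carbon with the ethyl and methyl groups in one molecule to the oxygen-bearing carbon of the other. C1-C7 joins the remaining pair in the same way, with C1 as the oxygen-bearing carbon and C7 as the carbon with the ethyl and methyl groups. C8-C1 drops to a single bond, and C7-C6 drops to a single bond. The carbon-oxygen double bonds at C1 and C6 stay as drawn.

What is new in the product? A four-membered ring runs from C8 through C1, C7 and C6 and back to C8. C1 and C6 stand opposite each other as ring carbonyl carbons, and C8 and C7 stand opposite each other, each bearing its methyl group and its ethyl group. The drawing fixes a configuration at C8 and at C7.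

On geometries from B3LYP-D3(BJ)/def2-SVP throughout: electronic energies in the gas phase, with barriers from the separated molecules. From B3LYP-D3(BJ)/def2-SVP to B3LYP-D3(BJ)/def2-TZVP this step's barrier goes from 14.5 kcal/mol to 18.7 kcal/mol: by +4.2 kcal/mol. For that change the class's median is +3.0 kcal/mol over 99 steps computed alike; eight of ten lie between +1.7 kcal/mol and +4.0 kcal/mol; this step lies over the upper end of that span. For a next step of this class computed alike: add the class's median to the barrier at B3LYP-D3(BJ)/def2-SVP and allow for 1.3 kcal/mol: so near the sum came to the barrier at B3LYP-D3(BJ)/def2-TZVP in eight of ten or more of these steps. For this step the sum is 17.5 kcal/mol and the barrier at B3LYP-D3(BJ)/def2-TZVP 18.7 kcal/mol: 1.2 kcal/mol apart, within the allowance.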